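`C[CH3:13].C[C:2]([N:9]=[C:3]=N)=[CH2:8]>>[H]/N=[C:3](/[N:9]=[C:2](C)[CH3:8])[CH2:13]C` is the first reaction, and `O[C:7](O)=[O:5].C[C:14](C)=[CH2:10]>>C[C:14]1(C)[O:5][C:7](O)(O)[CH2:10]1` is the second reaction. Keep both drawings open while reading these notes: every heavy atom that matters carries a label.

Start with the first reaction. Ethane goes in, and the labels pick out one of its carbons, C13; call one hydrogen on that carbon H13. The partner is a short chain bearing two nitrogens. Reading along it: a methylene end, C8, is double-bonded to C2; C2 also carries a methyl group and has a single bond to N9; N9 is double-bonded to C3; and C3 is double-bonded to a terminal nitrogen that bears a hydrogen. So C3 sits between two nitrogens with a double bond to each, a carbodiimide unit, and the carbon-carbon double bond hangs off N9 on the other end.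

Now the changes. C13-H13 breaks. C8-H13 forms, which puts H13 on the methylene end. C13-C3 forms, which hangs the ethane carbon on the middle carbon of the carbodiimide unit. C3-N9 drops to a single bond, C2-N9 rises to a double bond, and C8-C2 drops to a single bond. The terminal nitrogen keeps its double bond to C3 and its hydrogen. Going round C13, H13, C8, C2, N9 and C3, the reacting atoms form a ring of six atoms at the transition state.

The product is an open chain. C13 and its methyl group are now an ethyl group on C3. C2 carries two methyl groups, the original one and the one that C8 has become with the former H13 on it. N9 links C3 to C2, with its double bond now on the C2 side. A new carbon-carbon bond stands in the product, and ethane has handed over a hydrogen to the methylene end.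

All barriers here stand at ωB97M-V/def2-TZVP on geometries from B3LYP-D3(BJ)/def2-SVP in the gas phase; each barrier is counted from the separated molecules. Zero-point and thermal terms come from a frequency calculation at B3LYP-D3(BJ)/def2-SVP, at 298.15 K. The barrier of the first reaction, kind by kind, in kcal/mol: 57.1 (electronic energy), 55.9 (with zero-point energy), 55.0 (enthalpy), 66.8 (free energy, harmonic, 1 atm), 65.1 (free energy, low modes after Grimme, 1 M).

Now the second reaction. Carbonic acid goes in: C7 bears two hydroxy groups and a double bond to O5. With it comes isobutene: C14 bears two methyl groups and a double bond to the methylene end, C10. C10-C7 forms. C14-O5 forms. C14-C10 drops to a single bond, and C7-O5 drops to a single bond. Every hydrogen stays on the atom it started on, the hydroxy hydrogens on their oxygens and the others on their carbons. Going round C14, O5, C7 and C10, the reacting atoms form a ring of four atoms at the transition state. The product is a four-membered ring of those same atoms, with two hydroxy groups on C7 and two methyl groups on C14.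

The barrier of the second reaction, kind by kind, in kcal/mol: 53.3 (electronic energy), 53.0 (with zero-point energy), 52.5 (enthalpy), 64.8 (free energy, harmonic, 1 atm), 63.0 (free energy, low modes after Grimme, 1 M). Moving the standard state from 1 atm to 1 M lowers both free-energy barriers by 1.9 kcal/mol at 298.15 K (RT ln 24.46): in each reaction two molecules become one saddle point. What is left of the last step once the standard state is set aside, about +0.1 in the first reaction and about +0.1 kcal/mol in the second, is the low modes' treatment after Grimme.

Back to the drawings, laid next to each other. Each holds a hydrocarbon, ethane in the first reaction and isobutene in the second, and a carbon of that hydrocarbon ends up bonded to a carbon of the partner. That partner carbon starts with a double bond to a heteroatom, nitrogen in the first reaction and oxygen in the second. Two bonds form in each drawing. One bond breaks in the first reaction; in the second reaction none is drawn breaking, and two double bonds drop to single bonds there. Ethane brings a carbon-hydrogen bond to the change, and isobutene brings a carbon-carbon double bond. The hydrogens of the first reaction sit on the ethane carbons, the methyl group, the methylene end and the terminal nitrogen. Those of the second reaction sit on the hydroxy oxygens, the methyl groups and the methylene end. The first product is an open chain with two carbon-nitrogen double bonds, and the second product is a ring with two hydroxy groups on it. The elements, the groups and the shapes of the products all differ between the two drawings.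

Side by side, in the first reaction a hydrogen is among the atoms whose bonds form or break, in the second reaction none is; both start from two molecules and end as one; the two are paired because their electronic barriers lie within 5.0 kcal/mol, their heavy atoms within three, they share no molecule and are not of one class. In electronic energy the first reaction's barrier is the higher by 3.8 kcal/mol, in free energy (low modes after Grimme, 1 M) by 2.1 kcal/mol: the gap has shrunk by 1.7 kcal/mol. Step by step, the first reaction's barrier less the second's changes by -0.9 with zero-point energy, by -0.4 on the way to enthalpy, by -0.5 on the way to free energy and by +0.1 kcal/mol in the last step; a plus raises the first reaction's barrier against the second's. No other step moves the gap as far as zero-point energy does; that step leads in 57 of every 100 pairs of this kind (a hydrogen at the changing bonds in one reaction alone; both from two molecules to one) chosen as this one is, computed alike, in which one step leads at all. Adding zero-point energy moves the first reaction's barrier by -1.2 and the second reaction's by -0.3 kcal/mol: the first reaction's step is the lower.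

C13-H13 sits in ethane, on the labelled carbon of the hydrocarbon as drawn, and it is the bond that breaks there.

The drawings show twelve bonds to hydrogen at the start of the first reaction and ten at the start of the second. The first reaction has twelve modes above 2,500 cm-1 in the two separate molecules and eleven at the saddle point; the second has ten and ten; in both the first count equals the number of bonds to hydrogen atoms; in the first reaction one bond to hydrogen breaks, C13-H13, and one such mode is missing at the saddle point; in the second reaction none breaks and none is missing. The first reaction's zero-point step has -4.8 from the modes above 2,500 cm-1 and +3.6 kcal/mol from all other modes together, the second's +0.2 and -0.5 kcal/mol: the part of the modes above 2,500 cm-1 is the lower in the first reaction. The zero-point step is the lower where a hydrogen is among the atoms whose bonds form or break, as in 67 of 100 pairs of this kind; here every pair of the kind is counted, whichever step leads, and only the two zero-point steps are compared. The modes above 2,500 cm-1 are the stretches of the bonds to hydrogen; in the first reaction the hydrogen whose bond breaks has no such stretch at the saddle point, and that stretch's zero-point energy comes off the barrier; all other modes together close again 4.1 kcal/mol of the gap of 5.0 kcal/mol that the modes above 2,500 cm-1 put between the two zero-point steps.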